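The ring in which the bonds change has five atoms at the saddle point of the step `C[CH:9]=[N+:6]=[N-:8].C1[CH:4]=[CH:5]1>>C[C@@H:9]1[N:6]=[N:8][C@@H:5]2C[C@H:4]12`: C9, N6 and N8 of diazoethane, with C5 and C4 of cyclopropene. Diazoethane, `C[CH:9]=[N+:6]=[N-:8]`, is drawn as a chain that runs from C9 through N6 to N8, with a double bond at C9-N6 and another at N6-N8. The drawing places a formal positive charge on N6 and a formal negative charge on N8. C9 carries a methyl group and one hydrogen. Cyclopropene, `[CH:5]1=[CH:4]C1`, is a three-membered ring of C4, C5 and a methylene carbon, with its double bond at C4-C5 and one hydrogen on each of C4 and C5.

The chain has C9 and N8 as its ends, and the double bond of the ring has C4 and C5 as its ends. The labels of the product `C[C@@H:9]1[N:6]=[N:8][C@@H:5]2C[C@H:4]12` pair these ends: C9 is bonded to C4, and N8 is bonded to C5. Two bonds form, and every heavy atom of the two partners stays in the product. The step is a cycloaddition. C9-N6 drops to a single bond, and C4-C5 drops to a single bond. N6-N8 is drawn as a double bond on both sides of the arrow, and the product as drawn carries no formal charges. The methylene carbon stays bonded to C4 and C5. The three-membered ring remains in the product, and C4-C5 is shared by two rings there. C9, C4 and C5 are drawn there as stereocentres, each with one hydrogen, and C9 keeps its methyl group. How high is the barrier of this step?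

Each number in a solvent rests on single points at the gas-phase geometries, in electronic energy at B3LYP-D3(BJ)/def2-SVP, and is set against the gas phase; the barrier is counted from the complex of the two partners; up to 0.5 kcal/mol counts as about the same. For this step the calculation gives a barrier of 8.8 kcal/mol in the gas phase. With the conductor-like model, acetonitrile leaves the barrier unchanged to the tenth of a kcal/mol; toluene leaves it unchanged to the tenth of a kcal/mol: both count as about the same as in the gas phase. With SMD, acetonitrile leaves the barrier unchanged to the tenth of a kcal/mol; toluene raises it by 0.3 kcal/mol: both count as about the same as in the gas phase. Which of the two continuum models is used, the conductor-like one or SMD, moves the barrier by no more than 0.5 kcal/mol for either solvent. By charge is meant the IAO charge. The labelled atoms are C9, N6 and N8 of the diazo chain and C4 and C5 of the three-membered ring, and at them C9-C4 and N8-C5 form while C9-N6 and C4-C5 each drop to a single bond. At the transition state the labelled atoms bear 0.15 e less charge, signs aside, than at the reactant end of the path. Of every 100 steps computed alike whose labelled atoms bear over 0.10 e less charge, signs aside, at the transition state, acetonitrile in the conductor-like model lowers the barrier in 31, leaves it about the same in 36 and raises it in 33: this step is one of the 36 with about the same barrier; in SMD acetonitrile leaves this step's barrier about the same.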